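Which bonds change in the step `C=[C:2]1[O:7][C:3](=O)[C@:9]1(C)c1ccco1>>C=[C:2]=[O:7].C[C:9](c1ccco1)=[C:3]=O`, and what barrier does it carry? C9 bears a methyl group and a furan ring, joined through the furan carbon next to the furan oxygen, and its two other bonds run to C2 and C3. C2 bears an exocyclic methylene group, and C3 bears a carbonyl oxygen. The step drawn here, read from left to right, is a [2+2] cycloreversion of a 4-alkylidene beta-lactone to two ketenes. The reactant holds a four-membered ring of three carbons and one oxygen. Going round it, C2 is bonded to O7, O7 to C3, C3 to C9 and C9 back to C2. O7 and C3 with its carbonyl oxygen make up an ester group inside the ring, and C9 is a quaternary stereocentre. Neither the reactant nor either product carries a formal charge. Two bonds break, C9-C2 and C3-O7. These two ring bonds share no atom, so the ring comes apart into two fragments of two ring atoms each: C2 with O7, and C9 with C3. No pair of atoms becomes newly bonded, and the furan ring and the methyl group stay as drawn. In the fragment of C2, O7-C2 rises to a double bond, which gives the ketene `C=[C:2]=[O:7]`: C2 now bears double bonds to its methylene carbon and to O7. In the fragment of C9, C9-C3 rises to a double bond, which gives the ketene `C[C:9](c1ccco1)=[C:3]=O`: C3 now bears double bonds to C9 and to its oxygen. C9, a stereocentre in the reactant, now bears the methyl group, the furan ring and its double bond to C3. Gas phase, electronic energies, barriers from the reactant at its lowest located minimum; the geometries come from B3LYP-D3(BJ)/def2-SVP. Between B3LYP-D3(BJ)/def2-SVP and ωB97M-V/def2-TZVP this step's barrier moves by +2.1 kcal/mol: from 47.4 kcal/mol to 49.5 kcal/mol. Among the 54 steps of its class computed alike the median move is +2.0 kcal/mol; between +0.8 kcal/mol and +3.5 kcal/mol lie eight of ten: this step lies inside that span. Add the class's median to a barrier at B3LYP-D3(BJ)/def2-SVP: in eight of ten or more of these steps the sum lay within 1.5 kcal/mol of the barrier at ωB97M-V/def2-TZVP; on a next step of the class allow for as much. For this step too the sum came within the allowance: 49.4 kcal/mol, 0.1 kcal/mol from its barrier at ωB97M-V/def2-TZVP; without the median added the miss is 2.1 kcal/mol; this step is one of the 54 steps counted.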